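For the step `C(Oc1c(/C=C2/C(=O)NC(S2)=O)ccc(OC)[c:2]1)[CH:4]=[CH2:6]>>[CH:4]1COc2c(/C=C3\SC(=O)NC3=O)ccc([c:2]2[CH2:6]1)OC`, which bonds change, what does the transition state look like, and what is the barrier?

C6-C2 has to form: C2 is the ring carbon that carries the radical in the reactant, and C6 is the terminal methylene carbon of the allyl group. No bond has to break as drawn. C6-C4 becomes a single bond, and the radical centre appears on C4 in the product. In kind, the step is an attack of an aryl radical on an allyl group that closes a six-membered ring.

Now the neighbours of the reacting atoms. C2 lies between the ring carbon bearing the methoxy group and the ring carbon bearing the allyloxy oxygen. C4 carries the methylene group that links it to that oxygen, and C6 carries only hydrogens. The exocyclic alkene with its five-membered ring of sulfur and nitrogen is bonded to the ring carbon next to the oxygen-bearing carbon, and it is drawn unchanged on both sides.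

How far apart are C6 and C2 at the saddle, and what distance does C6-C4 have there? The computed saddle point has C6-C2 at 2.31 Å in the transition structure, beside C6-C4 measuring 1.34 Å in the transition structure. The reactant alkene has C6-C4 measuring 1.32 Å at the start of the path. In the closed ring, the computation returns a C6-C2 distance of 1.51 Å at the product end of the path and a C6-C4 distance of 1.48 Å at the end of the path.

How high is the barrier, and where does the step finish? For the energies, the measure is gas-phase free energy (Grimme's treatment of low modes, 1 atm and 298 K), from the path's first minimum. OrbMol v2 (a neural network potential) provided both geometries and energies. The closure faces a barrier of 7.1 kcal/mol. The step finishes with a -40.0 kcal/mol reaction energy, from the first minimum to the last. The path was traced from a single starting conformer. The potential imitates ωB97M-V/def2-TZVPD.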